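Question: how high is the barrier of the rearrangement `O=C[C:4](=[CH2:8])[CH2:7][CH2:9][C:5](C=O)=[CH2:3]>>O=C[C:4]([CH2:8][CH2:3][C:5](C=O)=[CH2:9])=[CH2:7]`, and how does the figure depend on the kind of energy in which it is quoted?

Read the drawn structures. The reactant `O=C[C:4](=[CH2:8])[CH2:7][CH2:9][C:5](C=O)=[CH2:3]` is a chain of six reacting carbons. C4 and C5 each carry a formyl group. C8 and C3 are the two terminal methylene ends, and C7 and C9 are the two saturated methylene carbons in the middle. In the step the C8-C3 bond forms and the C7-C9 bond breaks. C4-C7 and C9-C5 each rise to a double bond, while C8-C4 and C5-C3 each drop to a single bond. The reacting atoms form a ring of six atoms at the transition state, in the chair shape. The product `C=C(C=O)CCC(=C)C=O` has the same connectivity as the reactant.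

The forecaster reasoned that a product identical with the reactant should leave no net change in bonding, so that the two sides should lie level in energy. For the barrier, the forecaster argued that the formyl groups on C4 and C5 would stabilise unpaired-electron character at the saddle point, and it reasoned that this should bring the barrier under that of the unsubstituted diene. Against this, the forecaster expected a cost for folding an extended chain into the chair, and it thought that twisting the formyl groups out of conjugation would cost energy too.

A convention is needed for what comes next: the level is ωB97M-V/def2-TZVP//B3LYP-D3(BJ)/def2-SVP in the gas phase and the energies are given in electronic energy, unless something else is named; a barrier is counted from the reactant at its lowest located minimum. For the saddle point the calculation finds a 31.8 kcal/mol barrier in electronic energy above the reactant at its lowest located minimum at ωB97M-V/def2-TZVP//B3LYP-D3(BJ)/def2-SVP in the gas phase. The blind forecast of 28.0 kcal/mol for the barrier in electronic energy above the reactant at its lowest located minimum at ωB97M-V/def2-TZVP//B3LYP-D3(BJ)/def2-SVP in the gas phase lies 3.8 kcal/mol under the calculated value. On the balance between the two sides, the blind forecast of 0.0 kcal/mol for the reaction energy in electronic energy between the separate, relaxed molecules of the two sides at ωB97M-V/def2-TZVP//B3LYP-D3(BJ)/def2-SVP in the gas phase lies 0.5 kcal/mol under the calculated value and counts as a hit.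

Now the kinds of energy. With the vibrational ground level included, going from electronic energy to electronic energy with zero-point energy at B3LYP-D3(BJ)/def2-SVP in the gas phase moves the barrier, counted from the reactant at its lowest located minimum, by 0.0 kcal/mol, which counts as about the same. With the thermal terms included, going from electronic energy to enthalpy at B3LYP-D3(BJ)/def2-SVP in the gas phase moves the barrier, counted from the reactant at its lowest located minimum, by 0.9 kcal/mol, which counts as about the same. The free energy of activation is the free energy of the transition state minus that of the reactant, the quantity that enters the rate constant in transition-state theory. With every mode treated as harmonic, going from electronic energy to free energy (harmonic, 1 atm) at B3LYP-D3(BJ)/def2-SVP in the gas phase raises the barrier, counted from the reactant at its lowest located minimum, by 1.7 kcal/mol. Treating the low modes after Grimme leads to a 32.8 kcal/mol barrier in free energy (low modes after Grimme, 1 atm) above the reactant at its lowest located minimum at ωB97M-V/def2-TZVP//B3LYP-D3(BJ)/def2-SVP in the gas phase. For the other standard state, the harmonic figure is a 33.5 kcal/mol barrier in free energy (harmonic, 1 M) above the reactant at its lowest located minimum at ωB97M-V/def2-TZVP//B3LYP-D3(BJ)/def2-SVP in the gas phase.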